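Two molecules meet in this step, and the drawing gives them atom by atom: `CC(C)(C)[N+:4](=[CH2:9])[O-:7].CO[C:8]#[C:1]C>>CO[C:8]1=[C:1](C)[CH2:9][N:4](C(C)(C)C)[O:7]1`. One partner is `CC(C)(C)[N+:4](=[CH2:9])[O-:7]`. Its nitrogen N4 bears a tert-butyl group and a formal positive charge. N4 is double-bonded to C9, a methylene end with two hydrogens, and single-bonded to O7, which bears a formal negative charge. So C9, N4 and O7 form a chain of three atoms, with the tert-butyl group on the middle one. The other partner is `CO[C:8]#[C:1]C`. Its carbons C8 and C1 are joined by a triple bond. C8 bears a methoxy group through that group's oxygen, and C1 bears a methyl group.

The step drawn here, read from left to right, is a 1,3-dipolar cycloaddition of a nitrone to an alkyne.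

The drawn product is `CO[C:8]1=[C:1](C)[CH2:9][N:4](C(C)(C)C)[O:7]1`. It holds a ring of five atoms. Reading round it gives O7, C8, C1, C9 and N4, and then O7 again. C9-C1 and O7-C8 are the two new bonds. C9-N4 drops to a single bond. C1-C8 stands as a double bond in the product, where C8 keeps the methoxy group and C1 keeps the methyl group.

In what comes next, energies are given in electronic energy at B3LYP-D3(BJ)/def2-SVP in the gas phase and a barrier is counted from the complex of the two partners, unless something else is named. Throughout, by bond order is meant the Wiberg bond order in the IAO basis. The atoms to watch are C9 and C1, and O7 and C8. In the computed path, once 24% of the stretch of the path in which the bonds change lies behind, the electronic energy at B3LYP-D3(BJ)/def2-SVP in the gas phase has come to 15.3 kcal/mol above the complex of the two partners; C9-C1 measures 2.34 Å (bond order 0.19), O7-C8 measures 2.34 Å (0.16).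

Where does the transition state lie? The transition state lies at 35% of the stretch of the path in which the bonds change. The path runs in one stage.

How high does the transition state stand? The calculation gives a 16.9 kcal/mol barrier at B3LYP-D3(BJ)/def2-SVP in the gas phase, in electronic energy, above the complex of the two partners. Beside it stands a 19.5 kcal/mol barrier at ωB97M-V/def2-TZVP//B3LYP-D3(BJ)/def2-SVP in the gas phase, in electronic energy, above the complex of the two partners.

Is the transition state early or late? Early or late is judged here by the bond orders: on average the two forming bonds have come 29% of their way at the transition state (early under 40%, late over 60%), which makes it early; the place on the way, in per cent of the stretch, is a second measure.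

Past the transition state, the atoms to read are again C9 and C1, and O7 and C8. Along this part of the calculated path, once 99% of the stretch of the path in which the bonds change lies behind, the electronic energy at B3LYP-D3(BJ)/def2-SVP in the gas phase has come to 35.2 kcal/mol below the complex of the two partners; C9-C1 measures 1.53 Å (bond order 0.97), O7-C8 measures 1.45 Å (0.94).

The point at 99% of that stretch is not the path's end: its energy stands 12.0 kcal/mol above the minimum at the product end of the path. The step has a reaction energy of -47.2 kcal/mol at B3LYP-D3(BJ)/def2-SVP in the gas phase, in electronic energy, between the minima at the two ends of the path.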